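I begin with what is drawn. The diene is `CC/[CH:9]=[CH:4]/[CH:8]=[CH2:6]`. C6 is a bare methylene end, and C9 at the other end carries an ethyl group. C4 and C8 sit between them and hold hydrogens only. The alkyne is `O=[N+]([O-])[C:3]#[C:2]C(F)(F)F`. C3 bears the nitro group, and C2 bears the trifluoromethyl group. So each alkyne carbon has a different group, and each diene end looks different too. That gives me two ways to join the ends.

I write out the first way, the ortho path: `CC/[CH:9]=[CH:4]/[CH:8]=[CH2:6].O=[N+]([O-])[C:3]#[C:2]C(F)(F)F>>CC[C@@H:9]1[CH:4]=[CH:8][CH2:6][C:2](C(F)(F)F)=[C:3]1[N+](=O)[O-]`. Here C6-C2 forms and C9-C3 forms. The second way is the meta path: `CC/[CH:9]=[CH:4]/[CH:8]=[CH2:6].O=[N+]([O-])[C:3]#[C:2]C(F)(F)F>>CC[C@@H:9]1[CH:4]=[CH:8][CH2:6][C:3]([N+](=O)[O-])=[C:2]1C(F)(F)F`. Here C6-C3 forms and C9-C2 forms. Two bonds form on either path, and a ring of six atoms is drawn on the product side. The rest of the change reads the same on both sides. C8-C4 rises to a double bond. C6-C8 and C4-C9 each drop to a single bond. The triple bond between C2 and C3 ends as a double bond. What differs is the neighbour of the ethyl-bearing ring carbon. In the ortho product, C9 is joined to the nitro-bearing C3. In the meta product, C9 is joined to the trifluoromethyl-bearing C2.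

Now I set down a forecast made from the structures alone. The forecaster reasoned that the nitro group would be the stronger acceptor and would polarise the triple bond. The forecaster expected C2 to be the most electrophilic carbon of the alkyne. It reasoned that the ethyl group on C9 would push density along the chain toward C6. That should make C6 the most nucleophilic diene carbon. The forecaster thought that the meta path would pair C6 with the less activated C3. The forecaster judged that the trifluoromethyl group beside C9 would hinder the meta path. The forecaster expected that the ortho path would have the lower barrier, by a clear gap.

Now the energies. Unless the sentence names something else, read every energy as electronic energy at ωB97M-V/def2-TZVP on geometries from B3LYP-D3(BJ)/def2-SVP in the gas phase and every barrier as measured from the separated molecules. The blind forecast that the ortho path would have the lower barrier holds: the barrier in electronic energy above the separated molecules at ωB97M-V/def2-TZVP//B3LYP-D3(BJ)/def2-SVP in the gas phase on the ortho path, 7.1 kcal/mol, is lower than that on the meta path, 8.2 kcal/mol. On the size of the split, the blind forecast of 2.0 kcal/mol for the gap by which the ortho path would lie below the other, both barriers taken in electronic energy above the separated molecules at ωB97M-V/def2-TZVP//B3LYP-D3(BJ)/def2-SVP in the gas phase, came out 0.9 kcal/mol too large, which counts as a hit.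

I walk each path to its transition state next. The reacting atoms form a ring of six atoms on each path. I need a measure of how far each new bond has come. Bond orders are Wiberg bond orders in the IAO basis, at B3LYP-D3(BJ)/def2-SVP. I start with the ortho path: C6-C2 has covered 29% of the way to its product bond order at the ortho transition state, and C9-C3 has covered 11% of the way to its product bond order. At the ortho transition state, C6-C2 is further along than C9-C3. That structure has a synchronicity of 0.53 at the ortho transition state.

I turn to the meta path: C6-C3 has covered 23% of the way to its product bond order at the meta transition state, and C9-C2 has covered 18% of the way to its product bond order. That structure has a synchronicity of 0.87 at the meta transition state.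

I can now settle the fork. The ortho path is favoured over the meta path, of the paths computed. In the calculation, the barrier in electronic energy above the separated molecules at ωB97M-V/def2-TZVP//B3LYP-D3(BJ)/def2-SVP in the gas phase of the meta path lies 1.1 kcal/mol above that of the ortho path.

What sets the two transition states apart? I take the balance between the forming bonds: the synchronicity at the meta transition state, 0.87, is larger than that at the ortho transition state, 0.53. Then I ask how far each path has come overall: the mean share of their change in bond order that the two forming bonds have made at the ortho transition state, 20%, and that at the meta transition state, 20%, are about the same. And where do they stand on the path? The transition state is early in both paths.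

I look at the products next, the six-membered rings as drawn: the reaction energy in electronic energy between the separate, relaxed molecules of the two sides at ωB97M-V/def2-TZVP//B3LYP-D3(BJ)/def2-SVP in the gas phase on the ortho path, -86.9 kcal/mol, and that on the meta path, -86.0 kcal/mol, are about the same.

One more comparison remains. In the calculation, the barrier in electronic energy above the separated molecules at B3LYP-D3(BJ)/def2-SVP in the gas phase on the ortho path, -0.3 kcal/mol, is lower than that on the meta path, 2.5 kcal/mol.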